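A: Take the step as drawn: `n1c(n[c:3]2[CH2:2]NCCc2c1NCCCC)N.c1cc2C([N:9]([O:8])C(c2cc1)=O)=O>>c1(nc(N)n[c:3]2[CH:2]NCCc12)NCCCC.c1ccc2C([N:9]([OH:8])C(c2c1)=O)=O`. The forecaster thought that the oxygen of the phthalimide oxyl would take H2 from C2.

B: What is the step called?

A: Read left to right, the step is a hydrogen atom transfer to the phthalimide N-oxyl radical.

B: What did the forecaster have to go on?

A: The forecaster was shown the structures, the bonds that change, the method and the questions, and no number.

B: What did it make of C2?

A: The forecaster reasoned that C2 would be doubly activated. The neighbouring ring nitrogen should donate its lone pair into the developing radical, and the link through C3 should let the pyrimidine ring spread the spin. The forecaster expected that carbon to be hydridic and to suit an electrophilic oxyl radical. Polar charge transfer should then stabilise the transition state.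

B: And the balance of bonds?

A: The forecaster judged the carbon-hydrogen bond at C2 to be notably weak and the new oxygen-hydrogen bond to be moderately strong. The step should release energy, and that should favour a low intrinsic barrier.

B: What would push against that?

A: The forecaster argued that the two partners would bind each other beforehand. Part of that binding should be given up to bring C2, H2 and O8 nearly into line.

B: And the geometry?

A: The forecaster concluded that the transition state should lie slightly on the early side of symmetric. It expected C2-H2 to be stretched from its normal length. It expected H2-O8 to be similar in absolute length, though much further from its own equilibrium value.

B: Now the calculation. What are the terms?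

A: For this step, gas-phase electronic energy is meant, counted from the complex of both partners. The neural network potential OrbMol v2 yielded both geometries and energies. The potential stands in for ωB97M-V with def2-TZVPD. Every electronic energy carries a correction from a small network trained on similar steps at the potential's target DFT level.

B: How high is the barrier?

A: The calculation gives a 21.3 kcal/mol barrier. The blind guess of 9.0 kcal/mol for the barrier proved 12.3 kcal/mol too low. The start is one located arrangement of the partners, in one conformer, which need not be the lowest.

B: And the energy of the whole step?

A: The two sides differ by a -4.7 kcal/mol reaction energy, between the minima at either end, with the products still together as one complex.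

B: What happens in the heavy-atom framework?

A: The computed structures have C3-C2 measuring 1.51 Å at the reactant end, C3-C2 at 1.48 Å in the transition structure and C3-C2 at 1.41 Å at the path's end. Beside that stand N9-O8 at 1.25 Å at the start of the path, N9-O8 at 1.31 Å at the transition state and N9-O8 at 1.36 Å at the path's end.

B: Now the bond that breaks.

A: Here we have C2-H2 measuring 1.09 Å at the start of the path and C2-H2 at 1.23 Å at the saddle point. The forecast of 1.27 Å for C2-H2 came out 0.04 Å too long.

B: And the bond that forms?

A: The optimised structures give H2-O8 of length 0.98 Å at the product end and H2-O8 at 1.40 Å in the transition state. The forecast of 1.26 Å for H2-O8 ended up 0.14 Å too short. Electronic energies hold no zero-point energy, and a hydrogen moves in this step. Not drawn is a hydrogen bond at the end, from the former H2 to a nitrogen (one bond from C2).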